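How far does the barrier of this step differ from one level of theory to another?

Let us begin with the drawing, `CC(=O)/[CH:8]=[N+:7](/C)[O-:2].COB(OC)[CH:4]=[CH2:9]>>COB(OC)[C@H:4]1[O:2][N:7](C)[C@@H:8](C(C)=O)[CH2:9]1`, and see which groups stand on the reacting atoms. C8 carries the acetyl group and is double-bonded to N7. N7 carries a methyl group and a positive formal charge, and it is also bonded to O2, which has the negative charge. On the other partner, C4 carries the dimethoxyboryl group and C9 is the methylene end. Two bonds form, C8-C9 and O2-C4, and a ring closes through N7. C8-N7 drops to a single bond, and so does C9-C4. The step drawn here, read from left to right, is a 1,3-dipolar cycloaddition of a nitrone to an alkene.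

Now to your question. The saddle point and the minima on both sides were optimised at B3LYP-D3(BJ)/def2-SVP in the gas phase. At that saddle point the reacting atoms form a ring of five atoms, and its shape is exo. Every other level is a single point on those geometries. Three things are open. How high is the barrier at each level? What is the reaction energy at each? And what shift does each level make against the geometry's own?

Here the level is B3LYP-D3(BJ)/def2-SVP in the gas phase, energies are told in electronic energy and a barrier is measured from the separated molecules, save where something else is named. On that footing the step has a 2.8 kcal/mol barrier at B3LYP-D3(BJ)/def2-SVP in the gas phase, in electronic energy, above the separated molecules. Let us take the other levels by their names, one functional with its basis sets in turn and then the other functional. The calculation opens this series with a 4.8 kcal/mol barrier at M06-2X/6-31G(d)//B3LYP-D3(BJ)/def2-SVP in the gas phase, in electronic energy, above the separated molecules. Beside it stands a 7.4 kcal/mol barrier at M06-2X/6-311+G(d,p)//B3LYP-D3(BJ)/def2-SVP in the gas phase, in electronic energy, above the separated molecules. The third basis set brings a 9.8 kcal/mol barrier at M06-2X/def2-TZVP//B3LYP-D3(BJ)/def2-SVP in the gas phase, in electronic energy, above the separated molecules. The second functional closes the series with an 8.3 kcal/mol barrier at ωB97M-V/def2-TZVP//B3LYP-D3(BJ)/def2-SVP in the gas phase, in electronic energy, above the separated molecules.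

Now the reaction energies, in the same order. The geometry's own level yields a -26.1 kcal/mol reaction energy at B3LYP-D3(BJ)/def2-SVP in the gas phase, in electronic energy, between the separate, relaxed molecules of the two sides. The series then opens with a -36.4 kcal/mol reaction energy at M06-2X/6-31G(d)//B3LYP-D3(BJ)/def2-SVP in the gas phase, in electronic energy, between the separate, relaxed molecules of the two sides. Beside it stands a -31.3 kcal/mol reaction energy at M06-2X/6-311+G(d,p)//B3LYP-D3(BJ)/def2-SVP in the gas phase, in electronic energy, between the separate, relaxed molecules of the two sides. The third basis set brings a -29.1 kcal/mol reaction energy at M06-2X/def2-TZVP//B3LYP-D3(BJ)/def2-SVP in the gas phase, in electronic energy, between the separate, relaxed molecules of the two sides. For the second functional the step has a -31.0 kcal/mol reaction energy at ωB97M-V/def2-TZVP//B3LYP-D3(BJ)/def2-SVP in the gas phase, in electronic energy, between the separate, relaxed molecules of the two sides.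

That leaves the shifts in the barrier, level by level, and I keep to the same order. To begin, going from B3LYP-D3(BJ)/def2-SVP to M06-2X/6-31G(d)//B3LYP-D3(BJ)/def2-SVP, in electronic energy in the gas phase, raises the barrier, counted from the separated molecules, by 2.0 kcal/mol. Then, going from B3LYP-D3(BJ)/def2-SVP to M06-2X/6-311+G(d,p)//B3LYP-D3(BJ)/def2-SVP, in electronic energy in the gas phase, raises the barrier, counted from the separated molecules, by 4.6 kcal/mol. For the third basis set, going from B3LYP-D3(BJ)/def2-SVP to M06-2X/def2-TZVP//B3LYP-D3(BJ)/def2-SVP, in electronic energy in the gas phase, raises the barrier, counted from the separated molecules, by 7.0 kcal/mol. And for the second functional, going from B3LYP-D3(BJ)/def2-SVP to ωB97M-V/def2-TZVP//B3LYP-D3(BJ)/def2-SVP, in electronic energy in the gas phase, raises the barrier, counted from the separated molecules, by 5.5 kcal/mol.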